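Which bonds have to be made and broken in `N#Cc1cccc([C:2]2=[CH:9][CH2:4][CH:3]=[CH:10][CH2:6]2)c1>>N#Cc1cccc(-[c:2]2[cH:9][cH:4][cH:3][cH:10][cH:6]2)c1.[H][H]`? As drawn, from left to right, this step is a loss of dihydrogen from a cyclohexa-1,4-diene to an arene. One bond forms, H4-H6, and two bonds break, C4-H4 and C6-H6.

Where do these atoms sit? Read the six-membered ring of the reactant with me. C2 carries the substituent, a benzene ring with a cyano group meta to the link, and C2 has a double bond to C9. C9 bears one hydrogen and is bonded to C4. C4 is a methylene carbon: it bears H4 and a second hydrogen. Next come C3 and C10, joined by the second double bond of the ring, each with one hydrogen. C10 is bonded to C6, the other methylene carbon, which bears H6 and a second hydrogen and closes the ring at C2.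

How do the two leaving hydrogens stand to each other? You will see that C4 and C6 lie opposite each other in the ring, three bonds apart along either side. One hydrogen comes from each of these two carbons.

What happens to the ring bonds? C4-C9, C4-C3, C2-C6 and C6-C10, single as drawn in the reactant, each gain double-bond character. C9-C2 and C10-C3, double as drawn, give up double-bond character. Count them round the ring and you find that every one of its six bonds changes. The bond from C2 to the cyanophenyl group is a single bond on both sides as drawn, and that group keeps its cyano function and its ring untouched.

And the product? What is new is a second benzene ring, built from the six carbons of the diene, with one hydrogen on C4, one on C6 and the cyanophenyl group on C2. Beside it stands a separate molecule of dihydrogen.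

In this class one molecule passes through the saddle point; level, geometries and harmonic frequencies: B3LYP-D3(BJ)/def2-SVP; an ideal gas, 298.15 K, 1 atm; barriers count from the reactant at its lowest located minimum. A Gibbs free energy of activation adds to the electronic barrier the changes in zero-point energy, thermal enthalpy and, times minus the temperature, entropy. This reaction's barrier: 46.4 kcal/mol in electronic energy, 42.4 kcal/mol in free energy; the correction is -4.0 kcal/mol. Over 74 counted reactions of the class: a median of -4.0 kcal/mol, -4.3 kcal/mol to -3.5 kcal/mol for four in five; here it lies inside that range. A margin of 0.5 kcal/mol around the electronic barrier less 4.0 kcal/mol took in at least four in five of these reactions: keep it for a further reaction. 46.4 kcal/mol less 4.0 kcal/mol leaves 42.4 kcal/mol; computed: 42.4 kcal/mol; the gap, 0.0 kcal/mol, lies inside the margin.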